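Here is the problem as it is set. We take `C[CH:3]=[CH2:6].C=[CH:1][NH:2]N>>C=[CH:1][CH2:6][C@H:3](C)[NH:2]N`, in which `[CH2:6]=[CH:3]C` and `C=[CH:1][NH:2]N` give the single product `C=[CH:1][CH2:6][C@H:3](C)[NH:2]N`. How high is the barrier, and which of the two new bonds, C3-N2 or C6-C1, is further along at the transition state? For the convention, barriers are counted from the separate reactants, each as the data set optimised it on its own; unless something else is named they are given in electronic energy, in the gas phase, at B3LYP-D3/TZVP. The energies are the RGD1 data set's own, at B3LYP-D3/TZVP; the set assigned the saddle point to this reaction with a trained classifier and reports no path followed from it at a DFT level; bond orders and charges are ours, at B3LYP-D3(BJ)/def2-SVP on the data set's geometries.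

Let us read the drawing. In the reactants N2 is bonded to the vinyl carbon C1 and carries a second nitrogen; C3 bears the methyl group and is doubly bonded to the methylene carbon C6. In the product N2 sits on C3, and C1 sits on C6. So C6-C1 forms, C3-N2 forms, N2-C1 breaks, and C3-C6 drops to a single bond. No hydrogen changes its place, and the vinyl double bond at C1 is drawn the same on both sides. The four reacting atoms, C1, N2, C3 and C6, make a ring of four at the transition state.

What does one make of that without a computer? The forecaster reasoned that a four-centre exchange of this kind is electronically disfavoured. It reasoned that the saddle point would be reached mostly by stretching bonds, so the barrier should be very high. The forecaster thought the substituents would help only a little, and it thought a vinylic carbon should be a poor place for a displacement. It expected a product somewhat below the reactants, and it expected that this would take little off the barrier. For the geometry, the forecaster pictured the breaking bond from nitrogen to the vinyl carbon as clearly stretched, and it pictured the new carbon-carbon bond as still long.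

Now the height. The calculation gives a 55.9 kcal/mol barrier in electronic energy at B3LYP-D3/TZVP in the gas phase (above the separate reactants, each as the data set optimised it on its own). On the height, the blind forecast of 63.0 kcal/mol for the barrier in electronic energy at B3LYP-D3/TZVP in the gas phase (above the separate reactants, each as the data set optimised it on its own) came out 7.1 kcal/mol too high. For the balance between the two sides the calculation gives a reaction energy of -18.5 kcal/mol in electronic energy at B3LYP-D3/TZVP in the gas phase (between the molecules of the two sides, each as the data set optimised it on its own). The way back then faces a 74.4 kcal/mol reverse barrier in electronic energy at B3LYP-D3/TZVP in the gas phase (above the product as the data set optimised it on its own).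

Next, the shape of the four-membered ring. The calculated saddle point has C6-C1 at 2.22 Å and C3-N2 at 1.61 Å and N2-C1 at 1.50 Å at the transition state. On the carbon-carbon contact, the forecast of 2.15 Å for C6-C1 came out 0.07 Å too short, which counts as a hit. On the bond that breaks, the forecast of 2.05 Å for N2-C1 came out 0.55 Å too long.

To put the question of progress we need a measure, and here charges are IAO charges and bond orders are Wiberg bond orders in the IAO basis, at B3LYP-D3(BJ)/def2-SVP on the data set's geometries. On how far each forming bond has come: C3-N2 stands at 76% of its change in bond order at the transition state, and C6-C1 stands at 36% of its change in bond order. For the breaking bond, N2-C1 stands at 21% of its change in bond order. The former double bond appears as C3-C6 with a bond order of 1.12. Where has the electron density of that bond gone? Among the ring atoms the calculation puts -0.53 e on C6 and 0.02 e on C3. As for the two new bonds, at the transition state, C3-N2 is further along than C6-C1.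

Answer: a barrier of 55.9 kcal/mol in electronic energy at B3LYP-D3/TZVP in the gas phase (above the separate reactants, each as the data set optimised it on its own); C3-N2 further along than C6-C1 at the transition state.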